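Which bonds change in this thiosulfinate, atom by atom, and how high is the barrier of the step?

Start from the groups on the reacting atoms, as drawn: `CC(C)[S@:2]([S:5][CH3:4])=[O:3]>>[CH2:4]=[S:5].CC(C)[S:2][OH:3]`. The step drawn here, read from left to right, is a syn elimination of a thiosulfinate over five centres, giving a thiocarbonyl compound and a sulfenic acid.

In the reactant, S2 carries an isopropyl group, the doubly bonded oxygen O3 and the sulfur S5, and S5 carries a methyl group, whose carbon is C4 and one of whose three hydrogens is H4. H4 passes from C4 to O3: the H4-C4 bond breaks and the H4-O3 bond forms. The S5-S2 bond breaks as well, which takes the molecule apart into two molecules. C4-S5 rises to a double bond, giving thioformaldehyde, and S2-O3 drops to a single bond, leaving O3 with the former H4 as a hydroxyl group on S2 in the isopropyl sulfenic acid.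

A barrier is counted from the reactant at its lowest located minimum; nothing was optimised in a solvent model: the gas-phase geometries are kept, and the energy in such a model is computed on them as they are; the barriers told here are electronic energies, all at B3LYP-D3(BJ)/def2-SVP. From a conductor-like polarizable continuum model of acetonitrile to the SMD (solvation model based on density) continuum model of acetonitrile this step's barrier goes from 19.2 kcal/mol to 18.6 kcal/mol; the shift with the change of model is -0.6 kcal/mol. Across the 89 steps counted in this class, the barrier shifts by a median of -0.5 kcal/mol, in eight of ten steps by -0.7 kcal/mol to -0.3 kcal/mol; this step belongs to those counted and lies within that span. Where a further step of this class comes in, take 0.5 kcal/mol off its barrier in the conductor-like model of acetonitrile to estimate the one in the SMD model of acetonitrile; the margin on that is 0.2 kcal/mol, the span's greatest distance from the median; that margin is on the change of model alone. On the present step 19.2 kcal/mol less 0.5 kcal/mol comes out at 18.7 kcal/mol; the calculation in the SMD model of acetonitrile gives 18.6 kcal/mol, and that leaves 0.1 kcal/mol, inside the margin; had nothing been taken off, 0.6 kcal/mol would lie between the two. The def2-SVP basis is too small for the bonds of oxidised sulfur. On the same geometries the more reliable ωB97M-V/def2-TZVP puts this step's gas-phase barrier 10.3 kcal/mol higher than B3LYP-D3(BJ)/def2-SVP does.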